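Start with the bonds that have to be made and broken, each named by its atom labels, and read them off the reaction as drawn: `C[CH3:4].C[C-:6]=[N+:7]=[N:9]N>>C/[C:6](=[N:7]/[NH:9]N)[CH2:4]C`. A class here gathers steps in which the same bonds change; in this step a carbon-carbon bond forms, a hydrogen-nitrogen bond forms, a carbon-hydrogen bond breaks and a nitrogen-nitrogen double bond becomes a single bond; its fellow members are steps that start from two molecules, from a public data set, recomputed here. The class takes in which changing bonds share an atom and leaves out all else in a structure; in size the members go up to 9 non-hydrogen atoms.

What are the two molecules? On the left stands ethane. Its reacting carbon, C4, bears a methyl group and three hydrogens, and one of those hydrogens is H4. The partner is a short open chain. C6 bears a methyl group and a formal negative charge and is double-bonded to N7, which bears a formal positive charge. N7 is double-bonded in turn to N9, and N9 bears an amino group.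

Which bond joins the two molecules? C4-C6 forms, and that is the new carbon-carbon bond between ethane and the chain. And where does H4 stand at the end? C4-H4 breaks and N9-H4 forms, with the hydrogen now on the nitrogen that bears the amino group. What becomes of the link between the two nitrogens? N9-N7 drops to a single bond.

What do you find new in the product? C6 now bears an ethyl group, whose methylene end is C4, and N9 bears the former H4. The formal charges of the chain are absent from the drawn product.

In this class two molecules meet at the saddle point; its barriers here are measured from the separated molecules, at B3LYP-D3(BJ)/def2-SVP, on that level's own geometries and harmonic frequencies, each gas ideal at 1 atm, 298.15 K. The Gibbs free energy of activation is the electronic barrier plus the changes in zero-point energy and thermal enthalpy, plus the entropy term, which is minus the temperature times the change in entropy. This step's barrier goes from 34.8 kcal/mol in electronic energy to 43.4 kcal/mol in free energy: by +8.6 kcal/mol. +10.8 kcal/mol is the entropy term by itself: where two molecules moved and turned freely, one unit does so at the saddle point, and the rest has become vibration. Counted over 36 of the class's steps, the correction has a median of +9.2 kcal/mol; the middle four fifths reach from +8.4 kcal/mol to +10.7 kcal/mol; the step told here lies inside that range. An estimate for a further step of the class: its electronic barrier and 9.2 kcal/mol on top, give or take 1.5 kcal/mol; at least four counted steps in five bear that out. On this step the rule predicts 44.0 kcal/mol, the calculation finds 43.4 kcal/mol, 0.6 kcal/mol away, inside the margin.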